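Let us take this case slowly, and you begin with the drawings alone. One partner is `CC(=O)[CH:1]=[N+:6]=[N-:7]`. Its reacting carbon, C1, carries one hydrogen and an acetyl group, and it is joined to N6, which is drawn with a positive formal charge; N6 in turn is joined to the terminal N7, drawn with a negative one. The other partner is `C/[CH:5]=[CH:9]/C`, an alkene whose two reacting carbons, C5 and C9, each carry one hydrogen and one methyl group, the methyl groups lying on opposite sides of the double bond.

Now look at the product, `CC(=O)[C@H:1]1[N:6]=[N:7][C@H:9](C)[C@H:5]1C`. What has been made? A ring of five atoms as drawn, running through C1, N6, N7, C9 and C5. Two bonds form: C1-C5 is a new bond, and N7-C9 is a new bond. The bond C5-C9 drops to a single bond, and C1-N6 drops to a single bond as well. The acetyl group remains on C1, and the methyl groups remain on C5 and C9. At the transition state the reacting atoms form a ring of five atoms, and the calculation has the acetyl carbonyl group in the s-trans arrangement relative to the C1-N6 bond.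

That leaves you with questions which the drawings do not answer. Do the two new bonds change together or one after the other? Where on the path does the transition state lie? How high is the barrier?

You need two conventions for the walk along the path. On the bonds: by bond order is meant the Wiberg bond order in the IAO basis, by charge the IAO charge. On the energies: energies are given in electronic energy at B3LYP-D3(BJ)/def2-SVP in the gas phase, unless something else is named, and a barrier is counted from the complex of the two partners.

Start at the reactant end and keep your eye on the two gaps that have to close, the one from C1 to C5 and the one from N7 to C9. In the calculation, 2% into the stretch of the path in which the bonds change, the electronic energy at B3LYP-D3(BJ)/def2-SVP in the gas phase stands at 11.8 kcal/mol above the complex of the two partners; C1-C5 is 2.68 Å long (bond order 0.05), N7-C9 is 2.55 Å long (0.05).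

Where is the top? According to the computed path, the transition state comes at 42% of the stretch of the path in which the bonds change. What does the top cost? The path's own level gives a 23.3 kcal/mol barrier in electronic energy above the complex of the two partners at B3LYP-D3(BJ)/def2-SVP in the gas phase. A second energy on the same geometry yields a 25.8 kcal/mol barrier in electronic energy above the complex of the two partners at ωB97M-V/def2-TZVP//B3LYP-D3(BJ)/def2-SVP in the gas phase.

Next, the question of order. You have one carbon-carbon contact and one nitrogen-carbon contact, each with its own atoms and its own neighbours, so it is worth asking plainly. Which of them moves when? The bond orders followed from point to point show that along the path N7-C9 and C1-C5 change together.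

Finally, go to the product end and look at the same two distances again, now as sides of the ring that the product drawing shows. Near the end of the stretch, 96% into the stretch of the path in which the bonds change, the electronic energy at B3LYP-D3(BJ)/def2-SVP in the gas phase stands at 9.9 kcal/mol below the complex of the two partners; C1-C5 is 1.67 Å long (bond order 0.91), N7-C9 is 1.64 Å long (0.89).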